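Question: how high is the barrier for the ring closure `CN(C)/[CH:7]=[CH:6]/[CH:5]=[CH2:4].O=C[CH:8]=[CH2:9]>>CN(C)[C@@H:7]1[CH:6]=[CH:5][CH2:4][C@H:8](C=O)[CH2:9]1`, and how does the figure depend on the way it is quoted?

Start with the drawn structures. In the diene `[CH2:4]=[CH:5]/[CH:6]=[CH:7]/N(C)C` a dimethylamino group sits on C7, while the other end, C4, is an unsubstituted methylene carbon. In the second reactant `[CH2:9]=[CH:8]C=O` the aldehyde group sits on C8, and C9 is the free methylene end. C4-C8 forms and C7-C9 forms. C4-C5, C6-C7 and C8-C9 each drop to a single bond, and C5-C6 rises to a double bond. The product `CN(C)[C@@H:7]1[CH:6]=[CH:5][CH2:4][C@H:8](C=O)[CH2:9]1` is a cyclohexene that carries the amino group and the aldehyde group on ring carbons separated by C9. At the transition state the reacting atoms form a ring of six atoms, in the endo shape, with the aldehyde carbonyl group s-cis to the reacting C8-C9 double bond.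

The forecaster reasoned that the amino group would push electron density toward C4, and that the aldehyde group would make C9 the most electrophilic carbon of the alkene. It reasoned that the given pairing of ends could not use this strongest combination. The barrier was therefore expected to lie somewhat above that of the other pairing, yet it should still lie below that of partners without such groups. For the reaction energy, the forecaster argued that the trade of two pi bonds for two sigma bonds should release a great deal of energy.

A convention comes before any energy: barriers are counted from the separated molecules; unless something else is named they are given in electronic energy, in the gas phase, at ωB97M-V/def2-TZVP//B3LYP-D3(BJ)/def2-SVP. The saddle point then stands at a barrier of 18.8 kcal/mol in electronic energy above the separated molecules at ωB97M-V/def2-TZVP//B3LYP-D3(BJ)/def2-SVP in the gas phase. On this barrier, the blind forecast of 17.0 kcal/mol for the barrier in electronic energy above the separated molecules at ωB97M-V/def2-TZVP//B3LYP-D3(BJ)/def2-SVP in the gas phase lies 1.8 kcal/mol under the calculated value and counts as a hit. The product side closes the path with a reaction energy of -37.7 kcal/mol in electronic energy between the separate, relaxed molecules of the two sides at ωB97M-V/def2-TZVP//B3LYP-D3(BJ)/def2-SVP in the gas phase. The blind forecast of -38.0 kcal/mol for the reaction energy in electronic energy between the separate, relaxed molecules of the two sides at ωB97M-V/def2-TZVP//B3LYP-D3(BJ)/def2-SVP in the gas phase lies 0.3 kcal/mol under the calculated value and counts as a hit.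

Next, the starting point of the count. With the two partners already associated, the same saddle point corresponds to a barrier of 18.7 kcal/mol in electronic energy above the complex of the two partners at ωB97M-V/def2-TZVP//B3LYP-D3(BJ)/def2-SVP in the gas phase. At the level of the geometry itself, counted from the complex of the two partners the barrier in electronic energy at B3LYP-D3(BJ)/def2-SVP in the gas phase is 2.6 kcal/mol higher than counted from the separated molecules. One caution: in a basis of this size each partner borrows the other's basis functions once the two are close, which lowers the complex and the transition state by a few kcal/mol against the separated molecules (basis-set superposition).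

Then the level of theory, on unchanged geometries: the barrier in electronic energy above the separated molecules in the gas phase, always with the saddle point and the minima on both sides as optimised at B3LYP-D3(BJ)/def2-SVP, comes to 12.7 kcal/mol at B3LYP-D3(BJ)/def2-SVP, 15.9 kcal/mol at M06-2X/6-311+G(d,p), 13.9 kcal/mol at M06-2X/6-31G(d) and 18.8 kcal/mol at ωB97M-V/def2-TZVP. Expressed as a shift, going from B3LYP-D3(BJ)/def2-SVP to M06-2X/6-311+G(d,p)//B3LYP-D3(BJ)/def2-SVP, in electronic energy in the gas phase, raises the barrier, counted from the separated molecules, by 3.2 kcal/mol. With the other basis set, going from B3LYP-D3(BJ)/def2-SVP to M06-2X/6-31G(d)//B3LYP-D3(BJ)/def2-SVP, in electronic energy in the gas phase, raises the barrier, counted from the separated molecules, by 1.2 kcal/mol.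

The medium is treated last. For the weakly polar solvent, going from the gas phase to a conductor-like polarizable continuum model of toluene at B3LYP-D3(BJ)/def2-SVP, in electronic energy, moves the barrier, counted from the separated molecules, by 0.4 kcal/mol, which counts as about the same. In the second model of that solvent, going from the gas phase to the SMD (solvation model based on density) continuum model of toluene at B3LYP-D3(BJ)/def2-SVP, in electronic energy, moves the barrier, counted from the separated molecules, by 0.9 kcal/mol, which counts as about the same. For the polar solvent, going from the gas phase to a conductor-like polarizable continuum model of acetonitrile at B3LYP-D3(BJ)/def2-SVP, in electronic energy, moves the barrier, counted from the separated molecules, by 0.8 kcal/mol, which counts as about the same.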